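Which number is "the barrier" of this step, when one saddle point can be quoted in several ways?

Take the bonds that have to be made and broken in `CNC(=O)[C@@H:7]([CH:2]=[CH2:1])[O:9][C:6](N(C)C)=[CH2:3]>>CNC(=O)/[CH:7]=[CH:2]\[CH2:1][CH2:3][C:6](N(C)C)=[O:9]`: C3-C1 forms and O9-C7 breaks. In the drawing, C6-O9 rises to a double bond, C7-C2 rises to a double bond, C3-C6 drops to a single bond and C2-C1 drops to a single bond. As drawn, from left to right, this step is a Claisen-type [3,3]-sigmatropic rearrangement of an allyl vinyl or allyl aryl ether, sulfide or amine. At the saddle point the reacting atoms form a ring of six atoms, in a chair shape.

Every barrier in this answer belongs to that one saddle point. How high does it stand above the reactant? How far does the number move with the kind of energy, and how far with the level of theory?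

We need a common footing: unless something else is named, barriers are counted from the reactant at its lowest located minimum and given in electronic energy, in the gas phase, at ωB97M-V/def2-TZVP//B3LYP-D3(BJ)/def2-SVP. The bare electronic energy is the place to start, and there the step faces a 28.4 kcal/mol barrier in electronic energy above the reactant at its lowest located minimum at ωB97M-V/def2-TZVP//B3LYP-D3(BJ)/def2-SVP in the gas phase.

Now change the kind of energy, one move at a time. Zero-point energy comes in, and the calculation arrives at a 27.4 kcal/mol barrier in electronic energy with zero-point energy above the reactant at its lowest located minimum at ωB97M-V/def2-TZVP//B3LYP-D3(BJ)/def2-SVP in the gas phase. Seen from the level of the geometry, the barrier, counted from the reactant at its lowest located minimum, moves by 1.0 kcal/mol when electronic energy with zero-point energy takes the place of electronic energy at B3LYP-D3(BJ)/def2-SVP in the gas phase: the two values count as about the same.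

Enthalpy is next, with a 27.1 kcal/mol barrier in enthalpy above the reactant at its lowest located minimum at ωB97M-V/def2-TZVP//B3LYP-D3(BJ)/def2-SVP in the gas phase. The barrier, counted from the reactant at its lowest located minimum, falls by 1.3 kcal/mol when enthalpy takes the place of electronic energy at B3LYP-D3(BJ)/def2-SVP in the gas phase.

Next comes the quantity that enters the rate constant of a step, the height of the saddle point once all thermal terms are counted. Here the step has a 28.2 kcal/mol barrier in free energy (harmonic, 1 atm) above the reactant at its lowest located minimum at ωB97M-V/def2-TZVP//B3LYP-D3(BJ)/def2-SVP in the gas phase. The barrier, counted from the reactant at its lowest located minimum, moves by 0.2 kcal/mol when free energy (harmonic, 1 atm) takes the place of electronic energy at B3LYP-D3(BJ)/def2-SVP in the gas phase: the two values count as about the same.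

A separate treatment of the low modes leaves the step with a 28.0 kcal/mol barrier in free energy (low modes after Grimme, 1 atm) above the reactant at its lowest located minimum at ωB97M-V/def2-TZVP//B3LYP-D3(BJ)/def2-SVP in the gas phase.

The standard state is the last switch among the kinds of energy. With the harmonic treatment the step has a 28.2 kcal/mol barrier in free energy (harmonic, 1 M) above the reactant at its lowest located minimum at ωB97M-V/def2-TZVP//B3LYP-D3(BJ)/def2-SVP in the gas phase. With the low modes treated apart it has a 28.0 kcal/mol barrier in free energy (low modes after Grimme, 1 M) above the reactant at its lowest located minimum at ωB97M-V/def2-TZVP//B3LYP-D3(BJ)/def2-SVP in the gas phase.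

Now hold the geometries still and change the level of theory. Set side by side, the barrier in electronic energy above the reactant at its lowest located minimum in the gas phase, always with the saddle point and the minima on both sides as optimised at B3LYP-D3(BJ)/def2-SVP, comes to 20.8 kcal/mol at B3LYP-D3(BJ)/def2-SVP, 23.5 kcal/mol at PBE0-D3(BJ)/def2-SVP, 27.1 kcal/mol at ωB97X-D/def2-SVP, 28.0 kcal/mol at ωB97X-D/def2-TZVP and 28.4 kcal/mol at ωB97M-V/def2-TZVP.

Each shift can also be taken against the level that made the geometries. To begin with, going from B3LYP-D3(BJ)/def2-SVP to PBE0-D3(BJ)/def2-SVP//B3LYP-D3(BJ)/def2-SVP, in electronic energy in the gas phase, raises the barrier, counted from the reactant at its lowest located minimum, by 2.7 kcal/mol. Next, going from B3LYP-D3(BJ)/def2-SVP to ωB97X-D/def2-SVP//B3LYP-D3(BJ)/def2-SVP, in electronic energy in the gas phase, raises the barrier, counted from the reactant at its lowest located minimum, by 6.3 kcal/mol. Finally, going from B3LYP-D3(BJ)/def2-SVP to ωB97X-D/def2-TZVP//B3LYP-D3(BJ)/def2-SVP, in electronic energy in the gas phase, raises the barrier, counted from the reactant at its lowest located minimum, by 7.2 kcal/mol.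

Where does the step lead, once C3-C1 stands and O9-C7 is gone? The path ends with a reaction energy that comes to -43.1 kcal/mol in electronic energy between the minima at the two ends of the path at B3LYP-D3(BJ)/def2-SVP in the gas phase. It also has a reaction energy that comes to -42.0 kcal/mol in electronic energy between the minima at the two ends of the path at ωB97M-V/def2-TZVP//B3LYP-D3(BJ)/def2-SVP in the gas phase.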